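Which bonds have to be made and broken in `CS[C:8](=[S:6])[O:3][c:5]1ccc(-c2ccoc2)cc1>>CS[C:8]([S:6][c:5]1ccc(-c2ccoc2)cc1)=[O:3]`, what sits around them, and what does the calculation say of this step?

Two bonds are at stake: C5-S6 has to form, and C5-O3 has to break. The step drawn here, read from left to right, is a 1,3 shift of an aryl group from oxygen to sulfur in O-aryl thiono compounds.

Let us take the drawing atom by atom, beginning with the reactant. This molecule is a dithiocarbonate, and its central carbon, C8, has three neighbours. S6 is joined to C8 by a double bond and has no other partner. O3 is joined to C8 by a single bond, and its other partner is C5. The third neighbour of C8 is the sulfur of a methylsulfanyl group.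

C5 is a carbon of a benzene ring and carries no hydrogen. On the ring carbon opposite C5 stands a furan ring. The furan is attached through one of its carbons that has no bond to the furan oxygen.

Now the product side. O3-C8 rises to a double bond, and C8-S6 drops to a single bond. O3 is then a carbonyl oxygen with C8 as its one partner, and S6 is the bridge between C8 and the benzene ring. The chain of reacting atoms runs O3, C8, S6, C5. The product is again a dithiocarbonate and an isomer of the reactant, with two sulfur atoms on its carbonyl carbon. Neither molecule carries a formal charge.

The comparison is of electronic energies in the gas phase; reaction energies are differences between the reactant and the product, each at its lowest located minimum; the geometries come from B3LYP-D3(BJ)/def2-SVP and stay the same at both levels. The reaction energy of this step is -13.6 kcal/mol at B3LYP-D3(BJ)/def2-SVP, -16.0 kcal/mol at B3LYP-D3(BJ)/def2-TZVP: a shift of -2.4 kcal/mol. For this class (253 counted steps), the same change of level shifts the reaction energy by -2.4 kcal/mol in the median, by -2.9 kcal/mol to -2.2 kcal/mol in eight of ten; this step is among those counted and lies inside that span. On a further step of the class, the reaction energy at B3LYP-D3(BJ)/def2-TZVP is estimated as the one at B3LYP-D3(BJ)/def2-SVP less 2.4 kcal/mol, usually to within 0.5 kcal/mol, as far as that span reaches from the median; the margin tells how well the one level can stand in for the other in this class, not how accurate either is. On this step -13.6 kcal/mol less 2.4 kcal/mol gives -16.0 kcal/mol, which is the value computed at B3LYP-D3(BJ)/def2-TZVP to the tenth; taken over unchanged, the value at B3LYP-D3(BJ)/def2-SVP would lie 2.4 kcal/mol from the one at B3LYP-D3(BJ)/def2-TZVP.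

How often such an estimate holds was counted on some computed cases of the class; for further cases it may hold less often.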